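The reactant side is a four-membered ring, a cyclobutenone, carrying a methyl group on one alkene carbon and a ketene side chain on the other, next to the ring carbonyl.

`CC1=[C:1]([CH:9]=[C:8]=O)[C:4](=O)C1>>CC1=[C:1]=[CH:9][C:8](=O)[C:4](=O)C1`

As drawn, C4-C8 forms and C4-C1 breaks, and the product side is a six-membered ring with two neighbouring carbonyl groups and an allene unit inside the ring.

Reactant end of the path, transition state, product end: in that order, the Wiberg orders (IAO basis, at B3LYP-D3(BJ)/def2-SVP) of the bonds that change: C4-C8 0.00, 0.32, 0.87; C4-C1 1.02, 0.21, 0.03; C9-C1 1.09, 1.41, 1.83; C8-C9 1.62, 1.32, 1.03.

The ring carbonyl carbon lets go of its alkene neighbour and bonds to the central carbon of the ketene; of the bonds that form or break, C4-C1, which breaks, has come furthest at the transition state, 81% of its change in bond order, and C4-C8, which forms, least, 36%.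

The transition state has a single imaginary frequency of 602i cm-1; of the stretching of the two forming and breaking bonds in that mode C4-C8 makes up the largest share, 67%.

Atom by atom, the IAO charge, at B3LYP-D3(BJ)/def2-SVP, in e at the reactant end of the path, the transition state, the product end: C4 0.38, 0.26, 0.32; C1 -0.06, 0.11, -0.02; C9 -0.36, -0.31, -0.22; C8 0.46, 0.37, 0.31.

C1 is the alkene carbon of the small ring that holds the ketene side chain, and in the product it is the middle carbon of the allene. In the calculation, of the three places it is at the transition state that C1 is most positive: by 0.17 e against the reactant end of the path, by 0.13 e against the product end.

C4 is the carbonyl carbon of the cyclobutenone, with the ring methylene group on its other side. For this atom, on the way to the transition state C4 has become more negative by 0.12 e: the largest such shift among the labelled atoms.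

The Wiberg orders of an atom's own changing bonds, summed at the reactant end of the path, then at the transition state, then at the product end: C1 (C4-C1 and C9-C1): 2.11, 1.62, 1.86, with its lowest value at the transition state; C4 (C4-C8 and C4-C1): 1.02, 0.53, 0.90, with its lowest value at the transition state.

Lowest at the transition state, by 0.10 or more against both ends, in 84, neither lowest nor highest by that much in 15, highest in 1: that is how the sum of the orders of an atom's changing bonds stands in every 100 labelled carbon and hydrogen atoms, in the steps computed for this set as this one was, that have two or more such bonds and are more positive at the transition state than at either end of the path; C1 is among the 84 with the lowest sum at the transition state.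

For this migration of the carbonyl carbon from the ring alkene to the ketene carbon, through a ring of four reacting atoms, the calculation gives a barrier in electronic energy above the minimum at the reactant end of the path at ωB97M-V/def2-TZVP//B3LYP-D3(BJ)/def2-SVP in the gas phase that comes to 77.5 kcal/mol.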